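Start with what is drawn: `CCC[C:3](COC/[CH:6]=[CH:1]/[CH:2]=[CH2:4])=[CH2:8]>>CCC[C@:3]12COC[C@H:6]1[CH:1]=[CH:2][CH2:4][CH2:8]2`. C3 carries a propyl chain, the methylene end C8 and a methylene group leading to the ring oxygen of the product. C6 carries a methylene group tied to that same oxygen, and it also begins the chain C6, C1, C2, C4, where C4 is a methylene end. As drawn, from left to right, this step is an intramolecular Diels-Alder reaction. Which bonds have to change? C4-C8 and C6-C3 are the two new bonds. C1-C6 and C8-C3 each drop to a single bond, C4-C2 drops to a single bond, and C2-C1 rises to a double bond. The product as drawn has a five-membered ring containing the oxygen, fused to a six-membered ring of carbon atoms. The calculated saddle point has a cis ring fusion.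

What has to be known about its height? A barrier of what kind, counted from where, and at which level? The terms come first: energies are given in electronic energy at ωB97M-V/def2-TZVP//B3LYP-D3(BJ)/def2-SVP in the gas phase and a barrier is counted from the reactant at its lowest located minimum, unless something else is named. On those terms, the calculation places the saddle point at a barrier of 27.1 kcal/mol above the reactant at its lowest located minimum, in electronic energy at ωB97M-V/def2-TZVP//B3LYP-D3(BJ)/def2-SVP in the gas phase.

Is that starting point the one to count from? A sceptic asks what else a count can start from, and here there is the minimum at the reactant end of the path. Counted from there, the same saddle point carries a barrier of 23.2 kcal/mol above the minimum at the reactant end of the path, in electronic energy at ωB97M-V/def2-TZVP//B3LYP-D3(BJ)/def2-SVP in the gas phase.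

What happens to the height when the structures stay fixed and the energy method is exchanged? Level after level on the same structures (the saddle point and the minima on both sides, from B3LYP-D3(BJ)/def2-SVP), the barrier in electronic energy above the reactant at its lowest located minimum in the gas phase reads 22.7 kcal/mol at B3LYP-D3(BJ)/def2-SVP, 25.6 kcal/mol at M06-2X/6-311+G(d,p), 24.0 kcal/mol at M06-2X/6-31G(d), 20.6 kcal/mol at PBE0-D3(BJ)/def2-SVP and 27.1 kcal/mol at ωB97M-V/def2-TZVP. What does each exchange amount to against the level of the geometry itself? Take one pairing: going from B3LYP-D3(BJ)/def2-SVP to M06-2X/6-31G(d)//B3LYP-D3(BJ)/def2-SVP, in electronic energy in the gas phase, raises the barrier, counted from the reactant at its lowest located minimum, by 1.3 kcal/mol. A second pairing starts from the same level: going from B3LYP-D3(BJ)/def2-SVP to M06-2X/6-311+G(d,p)//B3LYP-D3(BJ)/def2-SVP, in electronic energy in the gas phase, raises the barrier, counted from the reactant at its lowest located minimum, by 2.9 kcal/mol. The third pairing is this one: going from B3LYP-D3(BJ)/def2-SVP to PBE0-D3(BJ)/def2-SVP//B3LYP-D3(BJ)/def2-SVP, in electronic energy in the gas phase, lowers the barrier, counted from the reactant at its lowest located minimum, by 2.1 kcal/mol.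

One question remains open: where does the step lead? The calculation returns a reaction energy of -38.5 kcal/mol between the minima at the two ends of the path, in electronic energy at B3LYP-D3(BJ)/def2-SVP in the gas phase. The path has a reaction energy of -41.9 kcal/mol between the minima at the two ends of the path, in electronic energy at ωB97M-V/def2-TZVP//B3LYP-D3(BJ)/def2-SVP in the gas phase.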